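Study notes, one step, read straight from the structures.

At the reactant end of the path, before any bond has started to change, everything is still one molecule, the ring on the left of this scheme: `CC[C:9]1=[CH:6][CH2:5][C:7](=O)[O:3][C@@H:4]1C>>CC/[C:9]([CH:6]=[CH2:5])=[CH:4]/C.O=[C:7]=[O:3]`. The step drawn here, read from left to right, is a retro-hetero-Diels-Alder loss of carbon dioxide from a 3,6-dihydro-2-pyranone to a diene.

Walk round the reactant: C9, C6, C5, C7, O3, C4, and back to C9. That makes a ring of six atoms, five carbons and one oxygen. C9 and C6 share the one carbon-carbon double bond of the ring. C5 is a methylene between C6 and C7. C7 is the carbonyl carbon, with its carbonyl oxygen outside the ring and O3 inside it, so C7 and O3 make up the ester linkage. C4 closes the circle, bonded to O3 on one side and to C9 on the other.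

Now what sits on these atoms. C9 carries an ethyl group and has no hydrogen. C4 carries a methyl group and one hydrogen, and it is drawn as a stereocentre. C6 carries one hydrogen, C5 two. C7 has no hydrogen, just its carbonyl oxygen. The ethyl and methyl groups stand on neighbouring ring atoms, C9 and C4, and neither group has a bond on the list of changes. Both are still on the same carbons in the diene.

Going left to right, two bonds break: C5-C7 and C4-O3. No new bond joins atoms that were apart. Those two cuts free C7, O3 and the carbonyl oxygen from the ring, and that fragment leaves as carbon dioxide, where O3-C7 rises to a double bond. The four carbons that stay are C5, C6, C9 and C4, and their bonding shifts along the chain: C5-C6 rises to a double bond, C9-C4 rises to a double bond, and C6-C9 drops to a single bond. The chain that remains is the diene, with a methylene end at C5, one hydrogen on C6, the ethyl group on C9, and the methyl group and one hydrogen on C4. The stereocentre at C4 is gone, and the C9-C4 double bond is drawn with a defined geometry. One molecule goes in, two come out.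

A bond's progress is the share made of its change in Wiberg bond order from end to end of the path; the energies, electronic, in the gas phase, at B3LYP-D3(BJ)/def2-SVP, count from the minimum at the reactant end of the path. 43.6 kcal/mol is the barrier, +2.4 kcal/mol the reaction energy. The saddle point has C5-C7 at 1.78 Å (bond order 0.60) and C4-O3 at 2.24 Å (bond order 0.24). The 409 steps of its class, computed alike, have a median of 53% for how far the two breaking bonds have come at the saddle point, and eight of ten lie between 50% and 56%; here it is 55% on the mean: this step lies at the upper edge of that span, within a point of its end. Up to a reaction energy of -0.4 kcal/mol, their median, these steps make up the half with the lower reaction energies, with saddle points at a median of 53%; the other half at 54%: within a point of each other: in this class the two halves do not part; this step is of the half with the higher reaction energies. Three classes computed alike, in the order of their median reaction energies, each with that median and with the median of how far the bonds have come at its saddle points: 274 steps of the kind a retro-Diels-Alder loss of dinitrogen from a 3,6-dihydropyridazine to a diene: -31.5 kcal/mol, 38%; 120 steps of the kind a propargyl Claisen-type [3,3]-sigmatropic rearrangement to an allene: -24.9 kcal/mol, 38%; this step's own class, 409 steps: -0.4 kcal/mol, 53%. In 0 of every 100 steps of this step's class the bond that stands in C5-C7's place is further along at the saddle point than the one in C4-O3's, in 100 the other way round; in 0 the two are level or no call can be made; in this step C4-O3 is the further along. A next step of this step's class has 3 points to allow for around the class's median: eight of ten or more of its steps keep within that.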